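Read from the drawn structures, the case is compact. In `CO[Si:9]OC` the silicon Si9 is bonded to two methoxy groups and to nothing else. In `[SiH3:4]c1ccc(Cl)cc1` the silicon Si4 carries a chlorophenyl ring and three hydrogens, H4 among them, with the chlorine opposite Si4 on the ring. The reaction as drawn is `CO[Si:9]OC.Clc1ccc([SiH3:4])cc1>>CO[SiH:9](OC)[SiH2:4]c1ccc(Cl)cc1`.

As drawn, from left to right, this step is an insertion of a silylene into the Si-H bond of a hydrosilane.

The bond Si9-Si4 forms, the bond Si9-H4 forms, and Si4-H4 breaks. How high is the saddle point of this step? And how many numbers can honestly be quoted as its barrier, once the kind of energy and the level of theory are allowed to vary?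

A convention comes first: unless something else is named, an energy here is an electronic energy at ωB97M-V/def2-TZVP on geometries from B3LYP-D3(BJ)/def2-SVP in the gas phase and a barrier is counted from the complex of the two partners. On that footing the calculation arrives at a 29.7 kcal/mol barrier in electronic energy above the complex of the two partners at ωB97M-V/def2-TZVP//B3LYP-D3(BJ)/def2-SVP in the gas phase.

The kinds of energy can now be taken in turn. Next comes a 29.1 kcal/mol barrier in electronic energy with zero-point energy above the complex of the two partners at ωB97M-V/def2-TZVP//B3LYP-D3(BJ)/def2-SVP in the gas phase. The enthalpy of activation is the difference in enthalpy between the saddle point and the starting minimum, the heat taken up in reaching the saddle point at constant pressure. The step then stands at a 28.3 kcal/mol barrier in enthalpy above the complex of the two partners at ωB97M-V/def2-TZVP//B3LYP-D3(BJ)/def2-SVP in the gas phase. Seen from the geometry's own level, the barrier, counted from the complex of the two partners, falls by 1.4 kcal/mol when enthalpy takes the place of electronic energy at B3LYP-D3(BJ)/def2-SVP in the gas phase. Free energy enters as a 29.2 kcal/mol barrier in free energy (harmonic, 1 atm) above the complex of the two partners at ωB97M-V/def2-TZVP//B3LYP-D3(BJ)/def2-SVP in the gas phase. With the low modes treated separately, the computed value is a 29.6 kcal/mol barrier in free energy (low modes after Grimme, 1 atm) above the complex of the two partners at ωB97M-V/def2-TZVP//B3LYP-D3(BJ)/def2-SVP in the gas phase. Again from the geometry's own level, the barrier, counted from the complex of the two partners, moves by 0.1 kcal/mol when free energy (low modes after Grimme, 1 atm) takes the place of electronic energy at B3LYP-D3(BJ)/def2-SVP in the gas phase: the two values count as about the same. The standard state is the last variable of this kind. The harmonic treatment then has a 29.2 kcal/mol barrier in free energy (harmonic, 1 M) above the complex of the two partners at ωB97M-V/def2-TZVP//B3LYP-D3(BJ)/def2-SVP in the gas phase. Its counterpart for the low modes is a 29.6 kcal/mol barrier in free energy (low modes after Grimme, 1 M) above the complex of the two partners at ωB97M-V/def2-TZVP//B3LYP-D3(BJ)/def2-SVP in the gas phase.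

What happens when the structures stay fixed and the level of theory alone is exchanged? In this comparison, one set of structures, the saddle point and the minima on both sides as optimised at B3LYP-D3(BJ)/def2-SVP, gives a barrier in electronic energy above the complex of the two partners in the gas phase of 32.6 kcal/mol at B3LYP-D3(BJ)/def2-SVP, 31.7 kcal/mol at B3LYP-D3(BJ)/6-31G(d), 32.6 kcal/mol at M06-2X/6-311+G(d,p), 22.9 kcal/mol at PBE0-D3(BJ)/def2-TZVP and 29.7 kcal/mol at ωB97M-V/def2-TZVP. Each value can also be placed against the level of the geometry. Going from B3LYP-D3(BJ)/def2-SVP to B3LYP-D3(BJ)/6-31G(d)//B3LYP-D3(BJ)/def2-SVP, in electronic energy in the gas phase, moves the barrier, counted from the complex of the two partners, by 0.9 kcal/mol: the two values count as about the same. In the second comparison, going from B3LYP-D3(BJ)/def2-SVP to M06-2X/6-311+G(d,p)//B3LYP-D3(BJ)/def2-SVP, in electronic energy in the gas phase, moves the barrier, counted from the complex of the two partners, by 0.0 kcal/mol: the two values count as about the same. In the third, going from B3LYP-D3(BJ)/def2-SVP to PBE0-D3(BJ)/def2-TZVP//B3LYP-D3(BJ)/def2-SVP, in electronic energy in the gas phase, lowers the barrier, counted from the complex of the two partners, by 9.7 kcal/mol.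

The step leads to `CO[SiH:9](OC)[SiH2:4]c1ccc(Cl)cc1`, in which Si9 is bonded to two methoxy groups, to the former H4 and to Si4. The path has a reaction energy that comes to -20.9 kcal/mol in electronic energy between the minima at the two ends of the path at B3LYP-D3(BJ)/def2-SVP in the gas phase. The step ends with a reaction energy that comes to -22.6 kcal/mol in electronic energy between the minima at the two ends of the path at ωB97M-V/def2-TZVP//B3LYP-D3(BJ)/def2-SVP in the gas phase.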